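What does this cation do, and how high is the barrier of the step? Start with the groups at the reacting atoms in `CC/[CH:1]=[CH:9]/C(=[OH+])[C:5](C)=[CH2:3]>>CC[C@H:1]1[CH2:3][C+:5](C)C(O)=[CH:9]1`. The step drawn here, read from left to right, is a Nazarov cyclisation.

The left side is one open-chain cation. At its centre stands a carbon double-bonded to an oxygen, and that oxygen carries a hydrogen and the formal positive charge. Two alkene arms leave the central carbon. In the first arm, C9 is attached to the central carbon and bears one hydrogen, while its double-bond partner C1 bears one hydrogen and an ethyl group. The double bond between them is drawn trans, with the ethyl group and the central carbon on opposite sides. In the second arm, C5 is attached to the central carbon and bears a methyl group, while its double-bond partner C3 is a methylene end with two hydrogens. So C1 and C3 are the outer ends of the two arms, and the ring can close only between them.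

Now follow the bonds that change. C3-C1 forms, and it is the one new bond between carbons. C3-C5 drops to a single bond, and C9-C1 drops to a single bond. The product holds a new five-membered carbon ring. C1 is now a stereocentre that keeps its ethyl group and hydrogen, C5 bears the formal positive charge beside its methyl group, and the oxygen is a hydroxyl group on a central carbon now double-bonded to C9.

Counted from the reactant at its lowest located minimum: electronic energies, gas phase, geometries from B3LYP-D3(BJ)/def2-SVP throughout. At B3LYP-D3(BJ)/def2-SVP this step's barrier is 17.4 kcal/mol, at ωB97M-V/def2-TZVP 16.5 kcal/mol: a move by -0.9 kcal/mol. The 130 steps of its class computed alike show -1.2 kcal/mol in the median for that change, eight of ten between -3.5 kcal/mol and +0.6 kcal/mol: this step lies inside that span. Add the class's median to a barrier at B3LYP-D3(BJ)/def2-SVP: in eight of ten or more of these steps the sum lay within 2.3 kcal/mol of the barrier at ωB97M-V/def2-TZVP; on a next step of the class allow for as much. For this step too the sum came within the allowance: 16.2 kcal/mol, 0.3 kcal/mol from its barrier at ωB97M-V/def2-TZVP; without the median added the miss is 0.9 kcal/mol; this step is itself among the 130 steps counted.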